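`C=C/[CH:2]=[C:6](C)\[CH:3]=[CH:1]/[CH3:4]>>C=C[CH2:2]/[C:6](C)=[CH:3]\[CH:1]=[CH2:4]`

`C=C/[CH:2]=[C:6](CC)\[CH:3]=[CH:1]/[CH3:4]>>C=C[CH2:2]/[C:6](CC)=[CH:3]\[CH:1]=[CH2:4]`

The two reactions shown share their class: either one, taken from left to right as drawn, is a [1,5]-sigmatropic hydrogen shift.

Both the methyl member and the ethyl member are built on the same labelled carbon chain. The left-hand side of each is an open-chain triene: a vinyl group on C2, a double bond between C2 and C6, a single bond from C6 to C3, a double bond between C3 and C1, and C4 at the chain end, carrying H4. The right-hand side of each is an isomer in which C2 is a methylene carbon holding the former H4, with double bonds between C3 and C6 and between C1 and C4. H4-C2 forms and H4-C4 is lost. C4-C1 and C3-C6 rise to double bonds; C1-C3 and C6-C2 drop to single bonds. The one changed group is a methyl group in the methyl member and an ethyl group in the ethyl member. On both sides it sits on C6, an atom whose bonds to C2 and C3 change, and C6 is next to C2, the atom that receives H4.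

The structures of reactants and products were optimised once, at B3LYP-D3(BJ)/def2-SVP, and their harmonic frequencies come from that level too; lower means further towards the negative; at 1.0 kcal/mol or less apart, two reaction energies are too close to call; the reaction energies compared come from the single level B3LYP-D3(BJ)/def2-SVP, for the gas phase; either member's reaction energy is a difference between the reactant and the product, each at its lowest located minimum: right-hand side less left-hand side; a molecule's zero-point-corrected energy takes in, beside the electronic energy, the energy that its harmonic vibrations keep at absolute zero.

For the reaction energy in electronic energy the calculation returns 3.5 kcal/mol for the methyl member and 4.3 kcal/mol for the ethyl member; with a difference of 0.8 kcal/mol no lower member is named.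

Taken in the zero-point-corrected energy, the reaction energy is 3.2 kcal/mol in the methyl member's case and 4.4 kcal/mol in the ethyl member's; the methyl member's reaction energy is the lower of the two, by 1.2 kcal/mol.

The ethyl member's reaction energy less the methyl member's equals the energy of an exchange on paper, in which the ethyl member's reaction runs forwards and the methyl member's backwards.

The step from electronic energy to the zero-point-corrected energy changes the reaction energy of the methyl member by -0.3 kcal/mol and that of the ethyl member by +0.1 kcal/mol: the difference goes from +0.8 kcal/mol to +1.2 kcal/mol, a change of 0.4 kcal/mol.

For this class the count runs over 146 pairs, which draw on 105 reactions: by size, reaction energies shift by 0.2 kcal/mol in the median and differences change by 0.1 kcal/mol; eight in ten differences change by no more than 0.2 kcal/mol; for the 81 pairs that can be ranked in electronic energy, the ranking in the zero-point-corrected energy is the same in 74, reversed in none and too close to call in 7; this pair is one of the pairs counted for the class.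

On a further pair from this class, take the difference as it stands in electronic energy and use that value in the zero-point-corrected energy: eight pairs out of ten stay within 0.2 kcal/mol; the lower member stays the lower in 74 of 81 pairs that can be ranked; for a single reaction energy the median shift is 0.2 kcal/mol: at least twice a difference's 0.1 kcal/mol; whether the harmonic treatment is right in itself, these counts do not say.

Held against that rule, this pair's difference changes by 0.4 kcal/mol, outside the rule's 0.2 kcal/mol; the call is too close in electronic energy; in the zero-point-corrected energy the lower reaction energy belongs to the methyl member.

How often such an estimate holds was counted on some computed cases of the class; for further cases it may hold less often.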